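Student: How high is the barrier when these two molecules close to a ring, and what does the transition state look like compared with a forecast made from the drawings alone?

Let me begin with what the forecaster could see. It had the two drawn structures, the product, the list of bonds that change, and the name of the method. It had no energy, no length and no bond order from the calculation. To fix names: partner A is `COC(=O)[C:6](C#N)=[N+:9]=[N-:3]`, which bears N3, C6 and N9, and partner B is `[CH2:1]=[CH:8]C=O`, which bears C1 and C8. The whole step, with labels, is `COC(=O)[C:6](C#N)=[N+:9]=[N-:3].O=C[CH:8]=[CH2:1]>>COC(=O)[C@:6]1(C#N)[N:9]=[N:3][CH2:1][C@@H:8]1C=O`.

Read the drawings with me. In partner A the carbon C6 carries a methyl ester group and a cyano group, and it is joined to N9, which is joined to the end nitrogen N3. In partner B the carbon C8 carries the formyl group, and C1 is the methylene end. Two bonds form. C6-C8 forms between the two substituted carbons. N3-C1 forms between the end nitrogen and the methylene end. The product is a five-membered ring that holds a nitrogen-nitrogen double bond, and C8-C1 drops to a single bond, as does C6-N9.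

Now the reasoning from the structures alone. The forecaster reasoned that the ester and cyano groups on C6 drain electron density from the three-atom unit. It reasoned that the formyl group does likewise to the double bond of the other molecule. Two such molecules were expected to combine sluggishly, since the forecaster thought neither pairing of frontier orbitals strongly favourable. The forecaster argued that joining C6 to C8 brings the ester, cyano and formyl groups into one corner of the forming ring, and it reasoned that uniting two molecules would add an entropic cost on top of the electronic barrier. On the geometry, the forecaster thought that N3-C1 would be the more advanced bond at the saddle point, and that C6-C8 would remain the longer contact. The forecaster pictured a ring partly closed at one end and still open at the other, and it thought that the saddle point would therefore lie midway between the two sides.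

Turn to the optimised saddle point. The reacting atoms form a ring of five atoms there, and the vibrational analysis has a single imaginary frequency of 461i cm-1. For the carbon-carbon contact, the structure shows a C6-C8 distance of 2.32 Å at the transition state. The forecast of 2.45 Å for C6-C8 was 0.13 Å too long, which counts as a hit. At the other end of the ring the geometry has an N3-C1 distance of 1.95 Å. On that distance, the forecast of 2.15 Å for N3-C1 was 0.20 Å too long. For scale, the finished ring shows a C6-C8 distance of 1.57 Å at the product end of the path and an N3-C1 distance of 1.47 Å.

Lengths alone say nothing about how much bonding there is, and for that we need a definition: by bond order is meant the Wiberg bond order in the IAO basis, by charge the IAO charge, at B3LYP-D3(BJ)/def2-SVP. With it, the bond order of C6-C8 at the transition state, 0.30, is smaller than that of N3-C1, 0.49. Set against the product, C6-C8 has covered 33% of the way to its product bond order at the transition state, and N3-C1 has covered 49% of the way to its product bond order. Over both, the two forming bonds have made 41% of their change in bond order on average. The analysis also yields a synchronicity of 0.80 at the transition state, and along the path the bonds change in one stage. Where, then, does the saddle point lie between the two sides? The blind forecast that the transition state would be central holds: the saddle point is central.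

Before any energy, the convention: the level is ωB97M-V/def2-TZVP//B3LYP-D3(BJ)/def2-SVP in the gas phase and the energies are given in free energy (low modes after Grimme, 1 atm), unless something else is named; a barrier is counted from the separated molecules. It helps to take the climb apart. Bending the three-atom unit costs 26.7 kcal/mol of electronic energy to distort partner A into its transition-state shape at B3LYP-D3(BJ)/def2-SVP in the gas phase. The alkene needs 10.2 kcal/mol of electronic energy to distort partner B into its transition-state shape at B3LYP-D3(BJ)/def2-SVP in the gas phase. Against these stands an electronic interaction energy of -23.2 kcal/mol between the two distorted partners at the transition state at B3LYP-D3(BJ)/def2-SVP in the gas phase. The geometry method itself gives a 13.8 kcal/mol barrier in electronic energy above the separated molecules at B3LYP-D3(BJ)/def2-SVP in the gas phase. For the overall balance of the step, the calculation finds a reaction energy in free energy (low modes after Grimme, 1 atm) between the separate, relaxed molecules of the two sides at ωB97M-V/def2-TZVP//B3LYP-D3(BJ)/def2-SVP in the gas phase that comes to -6.8 kcal/mol. And the answer to your question on height is a 35.2 kcal/mol barrier in free energy (low modes after Grimme, 1 atm) above the separated molecules at ωB97M-V/def2-TZVP//B3LYP-D3(BJ)/def2-SVP in the gas phase. Held against this number, the blind forecast of 27.0 kcal/mol for the barrier in free energy (low modes after Grimme, 1 atm) above the separated molecules at ωB97M-V/def2-TZVP//B3LYP-D3(BJ)/def2-SVP in the gas phase was 8.2 kcal/mol too low.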